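`CC(=O)[C:9]#[N+:6][O-:2].C[C:1](C)=[CH:7]C(=O)C(F)(F)F`

Two molecules stand on the left of the drawing, and each carries its groups right at the reacting atoms. In one, C9 bears an acetyl group and is drawn with a triple bond to N6. N6 holds a formal positive charge, and O2, bonded to N6, holds a formal negative charge. In the other, C1 and C7 are joined by a double bond. C1 bears two methyl groups and no hydrogen; C7 bears one hydrogen and a carbonyl group whose carbon carries a trifluoromethyl group. The whole reaction as drawn is `CC(=O)[C:9]#[N+:6][O-:2].C[C:1](C)=[CH:7]C(=O)C(F)(F)F>>CC(=O)[C:9]1=[N:6][O:2][C:1](C)(C)[C@@H:7]1C(=O)C(F)(F)F`.

As drawn, from left to right, this step is a 1,3-dipolar cycloaddition of a nitrile oxide to an alkene.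

The drawing settles which bonds change. Two bonds form, C9-C7 and O2-C1. C7-C1 drops to a single bond, and the link between C9 and N6 is drawn double on the product side, where both formal charges are gone. The product holds a five-membered ring of C9, N6, O2, C1 and C7, with the acetyl group still on C9, the two methyl groups on C1, and the carbonyl group with its trifluoromethyl group on C7.

What the drawing leaves open is the energy along the path, and the calculation supplies that. The level is B3LYP-D3(BJ)/def2-SVP in the gas phase, the energies are given in electronic energy and a barrier is counted from the complex of the two partners, unless something else is named. By bond order is meant the Wiberg bond order in the IAO basis.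

The path has a single stage. The atoms to watch along it are C9 and C7, which come to share one new bond, and O2 and C1, which come to share the other. Once 1% of the stretch of the path in which the bonds change lies behind, the electronic energy at B3LYP-D3(BJ)/def2-SVP in the gas phase has come to 11.8 kcal/mol above the complex of the two partners; C9-C7 measures 2.57 Å (bond order 0.05), O2-C1 measures 2.66 Å (0.05).

The next matter is the summit of this path. Where does the transition state lie? The transition state lies at 28% of the stretch of the path in which the bonds change.

How high does it stand? The calculation gives a barrier that comes to 16.5 kcal/mol above the complex of the two partners, in electronic energy at B3LYP-D3(BJ)/def2-SVP in the gas phase. Beside it stands a barrier that comes to 17.5 kcal/mol above the complex of the two partners, in electronic energy at ωB97M-V/def2-TZVP//B3LYP-D3(BJ)/def2-SVP in the gas phase.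

At that same point, C9-C7 and O2-C1 are again the bonds to read. What are their lengths and bond orders there? Once 28% of the stretch of the path in which the bonds change lies behind, the electronic energy at B3LYP-D3(BJ)/def2-SVP in the gas phase has come to 16.5 kcal/mol above the complex of the two partners; C9-C7 measures 2.23 Å (bond order 0.25), O2-C1 measures 2.43 Å (0.17). The path goes on beyond the point at 28% of that stretch: the energy there is still 49.8 kcal/mol above the minimum at the product end of the path. The step as a whole carries a reaction energy of -33.3 kcal/mol between the minima at the two ends of the path, in electronic energy at B3LYP-D3(BJ)/def2-SVP in the gas phase.

How far have the two forming bonds come at the transition state? Early or late is judged here by the bond orders: on average the two forming bonds have come 23% of their way at the transition state (early under 40%, late over 60%), which makes it early; the place on the way, in per cent of the stretch, is a second measure. B3LYP-D3(BJ)/def2-SVP puts this step's reaction energy too high: on the same geometries ωB97M-V/def2-TZVP gives -44.2 kcal/mol.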